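`CO[c:3]1[cH:6][cH:4]o[cH:5]1.FC(F)(F)[CH:7]=[O:8]>>CO[C:3]1=[CH:6][C@H:4]2O[C@@H:5]1[O:8][C@H:7]2C(F)(F)F`

`CO[c:3]1[cH:6][cH:4]o[cH:5]1.C[CH:7]=[O:8]>>CO[C:3]1=[CH:6][C@H:4]2O[C@@H:5]1[O:8][C@H:7]2C`

One class holds both reactions shown: taken from left to right as drawn, either one is a hetero-Diels-Alder reaction of a diene with a heterodienophile.

One swap separates the two drawings: the group on C7 is trifluoromethyl in the trifluoromethyl member and methyl in the methyl member. Left-hand side, for both members: two molecules. One is a furan with a methoxy group on C3; C4 and C5 are the ring carbons bonded to the ring oxygen, with C4 bonded to C6 and C5 bonded to C3. The other is an aldehyde with its carbonyl between C7 and O8. Right-hand side, for both members: one bicyclic molecule. The old ring oxygen bridges C4 and C5, and a six-membered ring runs through C3, C6, C4, C7, O8 and C5. Two new bonds appear: C4-C7 forms and C5-O8 forms. No connection between atoms is gone outright; the changes elsewhere are in bond order. C7-O8 drops to a single bond. C3-C5 drops to a single bond, C4-C6 drops to a single bond, and C6-C3 rises to a double bond. The swapped group sits directly on C7, an atom whose bonds change: on the left it is attached to the carbonyl carbon, and on the right to a ring carbon bonded to C4 and O8.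

Neither the kind of energy nor the medium changes: each number is an electronic reaction energy in the gas phase; reactants and products keep the structures optimised at B3LYP-D3(BJ)/def2-SVP, at whichever level their energy is computed; lower means further towards the negative; at 1.0 kcal/mol or less apart, two reaction energies are too close to call; both reaction energies are defined alike: the difference between the separate, relaxed molecules of the two sides, with the left-hand side subtracted.

For the reaction energy at B3LYP-D3(BJ)/def2-SVP the calculation returns -8.0 kcal/mol for the trifluoromethyl member and 1.3 kcal/mol for the methyl member; the two differ by 9.3 kcal/mol, with the trifluoromethyl member the lower.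

The trifluoromethyl member has a reaction energy of -2.6 kcal/mol at B3LYP-D3(BJ)/def2-TZVP, the methyl member one of 5.2 kcal/mol: a difference of 7.8 kcal/mol, and the trifluoromethyl member lies lower.

The difference, the methyl member's reaction energy less the trifluoromethyl member's, is itself a reaction energy: that of a formal exchange, the methyl member's reaction run forwards and the trifluoromethyl member's run backwards.

The shifts from B3LYP-D3(BJ)/def2-SVP to B3LYP-D3(BJ)/def2-TZVP are +5.4 kcal/mol (the trifluoromethyl member) and +3.9 kcal/mol (the methyl member); with its sign, the difference is +9.3 kcal/mol before and +7.8 kcal/mol after the change, 1.5 kcal/mol apart.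

From 530 reactions of this class 527 pairs were formed and counted: the median sizes are 6.7 kcal/mol for the shift of a reaction energy and 0.4 kcal/mol for the change of a difference; in eight pairs out of ten the change stays at 1.0 kcal/mol or less; for the 381 pairs that can be ranked at B3LYP-D3(BJ)/def2-SVP, the ranking at B3LYP-D3(BJ)/def2-TZVP is the same in 360, reversed in 2 and too close to call in 19; this pair was itself counted.

Looking ahead to the next pair of this class, the difference at B3LYP-D3(BJ)/def2-SVP is kept as the estimate at B3LYP-D3(BJ)/def2-TZVP, with 1.0 kcal/mol either way covering eight cases out of ten; in 360 of the 381 ranked pairs the lower member stays the same; single reaction energies are shifted at least twice as much, 6.7 kcal/mol against 0.4 kcal/mol in the median; what is measured is the change of level, not the error of either level.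

Held against that rule, this pair's difference changes by 1.5 kcal/mol, outside the rule's 1.0 kcal/mol; and the trifluoromethyl member keeps the lower reaction energy from B3LYP-D3(BJ)/def2-SVP to B3LYP-D3(BJ)/def2-TZVP.

How often such an estimate holds was counted on some computed cases of the class; for further cases it may hold less often.

The reaction energies are better taken from ωB97M-V/def2-TZVP, which on the same geometries gives -11.5 kcal/mol for the trifluoromethyl member and -3.2 kcal/mol for the methyl member. In electronic energy the step for the methyl member is therefore downhill, not uphill.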